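`CO[c:8]1[cH:7][cH:6][cH:10]c(=O)[o:4]1.CS[C:3]#[CH:5]`

How far does one group on C8 shift the barrier of this reaction, and which part of the transition state shifts with it?

Let us put the methoxy member on the board: `CO[c:8]1[cH:7][cH:6][cH:10]c(=O)[o:4]1.CS[C:3]#[CH:5]>>CO[C@:8]12[CH:7]=[CH:6][C@H:10](C(=O)[O:4]1)[C:3](SC)=[CH:5]2`. The phenyl member brings the same alkyne, `C#CSC`, to a different ring partner, `O=c1[cH:10][cH:6][cH:7][c:8](-c2ccccc2)o1`. One thing separates the two ring partners: the methoxy group on C8 gives way to a phenyl group.

Now we read the labels. C8 is joined to C7 and to the ring oxygen, and it carries the group we have changed. C10 stands across the ring from C8. C3 carries the sulfur of the alkyne, and C5 carries its hydrogen. Two bonds form: C8-C5 and C10-C3. So the group we changed sits directly on an atom that gains a bond.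

That leaves us three things to ask. How high is the barrier in each member? How long is C8-C5, the new bond at the changed carbon, in each transition state? And what happens at C10-C3, at the opposite end of the ring?

We take the energy now. Unless something else is named, an energy here is an electronic energy at ωB97M-V/def2-TZVP on geometries from B3LYP-D3(BJ)/def2-SVP in the gas phase, and a barrier is counted from the separated molecules. From the methoxy member to the phenyl member the barrier in electronic energy above the separated molecules at ωB97M-V/def2-TZVP//B3LYP-D3(BJ)/def2-SVP in the gas phase goes up by 1.5 kcal/mol, from 22.0 kcal/mol to 23.5 kcal/mol.

On to the two transition states, with a word of bookkeeping before we speak of bond progress: the bond orders are of Wiberg's kind, in the IAO basis, at B3LYP-D3(BJ)/def2-SVP. The transition state is early in both members.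

We begin at the carbon that carries the group. C8-C5 at the transition state of the phenyl member, 2.14 Å, is longer than that bond at the transition state of the methoxy member, 2.10 Å. Each member can also be read across its own two new bonds: C8-C5 at the transition state of the methoxy member, 2.10 Å, is shorter than C10-C3, 2.32 Å, and C8-C5 at the transition state of the phenyl member, 2.14 Å, is shorter than C10-C3, 2.30 Å.

What of C10-C3 at the opposite end of the ring, and how evenly do the two new bonds come on? The two members are about the same in the C10-C3 distance, the mean share of their change in bond order that the two forming bonds have made and the synchronicity, all at the transition state.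

Where does each member end? The methoxy member arrives at `CO[C@:8]12[CH:7]=[CH:6][C@H:10](C(=O)[O:4]1)[C:3](SC)=[CH:5]2` and the phenyl member at `CS[C:3]1=[CH:5][C@:8]2(c3ccccc3)[CH:7]=[CH:6][C@H:10]1C(=O)O2`. In both drawings C6-C7 rises to a double bond, C3-C5 drops from a triple to a double bond, and C7-C8 and C6-C10 drop to single bonds. We write the energies of the whole step beside each other: the reaction energy in electronic energy between the separate, relaxed molecules of the two sides at ωB97M-V/def2-TZVP//B3LYP-D3(BJ)/def2-SVP in the gas phase for the methoxy member, -37.8 kcal/mol, is lower than that for the phenyl member, -36.6 kcal/mol.

We end by writing a second pair of barriers beside the pair we already have: the barrier in electronic energy above the separated molecules at B3LYP-D3(BJ)/def2-SVP in the gas phase for the phenyl member, 19.4 kcal/mol, is higher than that for the methoxy member, 18.1 kcal/mol.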